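Look at what surrounds the sulfur atom in this reaction: `C[S@:2]([CH2:8][CH3:4])=[O:5]>>[CH2:4]=[CH2:8].C[S:2][OH:5]`. As drawn, from left to right, this step is a sulfoxide syn elimination.

What does S2 carry in `C[S@:2]([CH2:8][CH3:4])=[O:5]`? Three groups: a methyl group, the oxygen O5 drawn with a double bond, and an ethyl group joined through its methylene carbon C8. Next to C8 stands C4, the terminal carbon of that ethyl group, with three hydrogens, and H4 is the one that moves. C8 bears two hydrogens of its own, S2 and C4. O5 has S2 as its one neighbour. You will find no ring in this molecule and no formal charge anywhere in the drawing. Now read the chain of reacting atoms as drawn: O5, S2, C8, C4, H4.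

Which bonds change? Take H4. It leaves C4 and lands on O5, so H4-C4 breaks and H4-O5 forms. Now take S2. C8-S2 breaks, and the ethyl group comes away from sulfur. C4 has given up H4 and C8 has given up S2, so C4-C8 rises to a double bond, while S2-O5 drops to a single bond. How does the count stand? Two bonds break, one forms, and two change their order. And the methyl group on S2? No bond to it changes.

What is new at the end? An alkene, `[CH2:4]=[CH2:8]`, and beside it `C[S:2][OH:5]`, in which S2 bears the methyl group and a hydroxyl group made of O5 and the former H4.

Barriers from the reactant at its lowest located minimum, in electronic energy, in the gas phase, on geometries optimised at B3LYP-D3(BJ)/def2-SVP. +7.3 kcal/mol: by so much this step's barrier moves from B3LYP-D3(BJ)/def2-SVP, 24.4 kcal/mol, to B3LYP-D3(BJ)/def2-TZVP, 31.7 kcal/mol. In its class, 35 steps computed alike, the same change comes to +6.5 kcal/mol in the median and to between +6.0 kcal/mol and +7.2 kcal/mol in eight of ten: this step lies over the upper end of that span. A next step of this class computed alike: its barrier at B3LYP-D3(BJ)/def2-SVP plus the class's median, give or take 0.7 kcal/mol, is what to expect at B3LYP-D3(BJ)/def2-TZVP: it held in eight of ten or more of these steps. For this step the sum did not come within the allowance: 30.9 kcal/mol, 0.8 kcal/mol from its barrier at B3LYP-D3(BJ)/def2-TZVP; with nothing added the two barriers lie 7.3 kcal/mol apart; this step is itself among the 35 steps counted.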